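`C[Si](C)(C)O[C:6]1=[CH:9][CH2:1]O[CH2:8]1`

I start with the ring. It has five members: C1, C9, C6, C8 and one oxygen. C6 carries a trimethylsilyloxy group and is double-bonded to C9. C9 bears one hydrogen and is joined to C1. C1 is a methylene carbon bonded to the ring oxygen. C8 is a second methylene carbon, bonded to the ring oxygen on its other side and to C6. So the ring oxygen stands between the two carbons that matter here. H1 is on C1. H8 is on C8. I write the reaction down as drawn: `C[Si](C)(C)O[C:6]1=[CH:9][CH2:1]O[CH2:8]1>>C[Si](C)(C)O[c:6]1[cH:9][cH:1]o[cH:8]1.[H][H]`.

As drawn, from left to right, this step is a loss of dihydrogen from a five-membered ring (a 1,4-elimination across the ring).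

Now I list what has to change. H1-C1 breaks. C8-H8 breaks. H1-H8 forms. Each of the two carbons keeps one hydrogen. Inside the ring, C1-C9 gains double-bond character. C6-C8 gains double-bond character. C9-C6 drops to a single bond. The silicon and its three methyl groups are drawn the same on both sides, so I set them aside.

That leaves my questions. Where on the path does the transition state lie? How high is it? Do H1-C1 and C8-H8 change together, or one after the other? I take them in the order the path brings them.

I fix my conventions now. The level is B3LYP-D3(BJ)/def2-SVP in the gas phase and the energies are given in electronic energy, unless something else is named; a barrier is counted from the minimum at the reactant end of the path. Charges are IAO charges and bond orders are Wiberg bond orders in the IAO basis.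

I begin at the reactant end of the path and watch three bonds: the new one between the two hydrogens and the two that tie those hydrogens to the ring. At 2% of the stretch of the path in which the bonds change the electronic energy at B3LYP-D3(BJ)/def2-SVP in the gas phase is 23.1 kcal/mol above the minimum at the reactant end of the path, with H1-H8 at 1.66 Å (bond order 0.04), H1-C1 at 1.17 Å (0.87), C8-H8 at 1.17 Å (0.87).

Next I look for the top of the path and read the same three bonds there. The transition state lies at 38% of the stretch of the path in which the bonds change, with at 38% of the stretch of the path in which the bonds change the electronic energy at B3LYP-D3(BJ)/def2-SVP in the gas phase is 52.8 kcal/mol above the minimum at the reactant end of the path, with H1-H8 at 1.05 Å (bond order 0.43), H1-C1 at 1.52 Å (0.46), C8-H8 at 1.52 Å (0.45). I also want a verdict on the position of this saddle point. Judged by how far the bond changes have come, the transition state is central.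

Now the height, taken on its own. The climb comes out as a 52.8 kcal/mol barrier in electronic energy above the minimum at the reactant end of the path at B3LYP-D3(BJ)/def2-SVP in the gas phase, and beside it stands a 56.0 kcal/mol barrier in electronic energy above the minimum at the reactant end of the path at ωB97M-V/def2-TZVP//B3LYP-D3(BJ)/def2-SVP in the gas phase.

Back to the pair of bonds to carbon. I check them at the top. At the transition state, C8-H8 and H1-C1 are about equally far along. Does that pairing hold at the top alone, or all the way along? Along the path C8-H8 and H1-C1 change together.

I go over the top and look at the same three bonds once more, at the final point I will use. At 97% of the stretch of the path in which the bonds change the electronic energy at B3LYP-D3(BJ)/def2-SVP in the gas phase is 27.3 kcal/mol above the minimum at the reactant end of the path, with H1-H8 at 0.77 Å (bond order 0.93), H1-C1 at 2.13 Å (0.05), C8-H8 at 2.10 Å (0.05).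

The point at 97% of that stretch is not the path's end: its energy stands 11.3 kcal/mol above the minimum at the product end of the path. The step carries a reaction energy in electronic energy between the minima at the two ends of the path at B3LYP-D3(BJ)/def2-SVP in the gas phase that comes to 16.0 kcal/mol.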